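This case turns on what a forecaster could draw from a diagram alone. It could see the structures, the bonds that change, the level, the medium and what was asked. It could see no energy, length, bond order or charge from the calculation. The reaction as drawn is `c1c(ccc(Cl)c1)-n1c(c(n[c:6]1[Cl:2])Cl)-c1c(F)cc(F)cc1F.C[S-:9]>>c1cc(ccc1-n1[c:6]([S:9]C)nc(c1-c1c(F)cc(cc1F)F)Cl)Cl.[Cl-:2]`. In kind, the step is an attack of an anionic nucleophile on an aromatic carbon that bears a halogen. In the drawing, C6 lies in a five-membered ring between two nitrogens and carries Cl2. The same ring bears a second chlorine, a trifluorophenyl group on one carbon and a chlorophenyl group on a nitrogen. S9 is the anionic sulfur of the methanethiolate. C6-S9 forms and C6-Cl2 breaks.

The forecaster reasoned that an imidazole ring would be electron-rich and a poor sink for the incoming charge. It thought the soft sulfur anion a moderate nucleophile. It argued that the nitrogen beside C6 could carry negative charge. It judged that the halogenated groups would withdraw electron density. The forecaster assumed that contacts between the two partners would stabilise the reactant side and raise the barrier. The forecaster concluded that the poor electrophilicity of the ring and those contacts would outweigh this help. For the geometry, it pictured a central transition state in which both partners would be substantially bound to C6. It expected C6-S9 to be considerably longer there than in the product. It expected C6-Cl2 to be stretched from its length in the reactant.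

The calculation can now be set beside these questions. The scale is gas-phase electronic energy, from the complex of both partners, where nothing else is named. Behind both geometries and energies stands OrbMol v2 (a neural network potential). For this step the calculation yields a barrier that comes to 5.0 kcal/mol, and the blind forecast of 18.0 kcal/mol for the barrier turned out 13.0 kcal/mol too high. Over the whole step it reports a reaction energy of -38.1 kcal/mol between the minima at either end, with the products still together as one complex. The barrier belongs to a single starting conformer.

The geometry and the electron distribution come next. Charges and Wiberg bond orders are from GFN2-xTB. Between the partners, the methanethiolate has given up charge at the transition state, and the substrate has taken up charge at the saddle point. The saddle point carries a C6-S9 bond order of 0.39 in the transition structure and a C6-Cl2 bond order of 0.93. On the sulfur side, the optimised structure has C6-S9 of length 2.40 Å at the transition state. The guess of 2.15 Å for C6-S9 proved 0.25 Å too short. For comparison, the computed geometry has C6-S9 measuring 1.75 Å at the path's end. Turning to the carbon-chlorine bond, the optimised structures have C6-Cl2 of length 1.70 Å at the start of the path and C6-Cl2 at 1.76 Å in the transition structure, and the forecast of 2.05 Å for C6-Cl2 proved 0.29 Å too long. The potential mimics ωB97M-V with def2-TZVPD. A correction fitted to DFT on related steps lowered the energy of the saddle point by three tenths of a kcal/mol.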